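The question is which bonds change between the atoms of this step, and how its computed barrier stands within its class. The nitrone `CC[N+:4](=[CH2:3])[O-:6]` has an ethyl group and a formal positive charge on N4, two hydrogens on C3 and a formal negative charge on O6; the alkyne `FC(F)[C:7]#[CH:2]` has a difluoromethyl group on C7 and one hydrogen on C2, and the product as drawn is `CC[N:4]1[CH2:3][C:7](C(F)F)=[CH:2][O:6]1`. As drawn, from left to right, this step is a 1,3-dipolar cycloaddition of a nitrone to an alkyne. Two bonds form. C3-C7 is the new bond that joins the methylene end of the nitrone to the substituted end of the alkyne, and O6-C2 is the new bond that joins the oxygen to the terminal alkyne carbon. C3-N4, a double bond in the nitrone, drops to a single bond. C7-C2 is a triple bond in the alkyne and a double bond in the product. The product has no formal charge on N4 or O6, and in it N4, C3, C7, C2 and O6 make up a ring of five atoms. Every barrier is taken from the separated molecules; the structures are the gas-phase ones throughout, and a solvent model is laid on them in single-point calculations; one level serves throughout, B3LYP-D3(BJ)/def2-SVP, and the energies are electronic. This step's barrier is 3.5 kcal/mol in the gas phase and 6.9 kcal/mol in a conductor-like polarizable continuum model of acetonitrile; that makes a shift of +3.4 kcal/mol. Among the steps counted for the class, 473 in all, eight of ten shifts lie from +2.3 kcal/mol to +5.1 kcal/mol, around a median of +3.8 kcal/mol; this step, itself counted, lies within that span. When a further step of the class is taken up, the barrier in the gas phase plus 3.8 kcal/mol serves as the estimate of the one in the conductor-like model of acetonitrile, the margin being 1.5 kcal/mol, the farthest that the span runs from its median; the margin is as wide as the shift scatters in the class and says nothing of a model's accuracy. On the present step 3.5 kcal/mol plus 3.8 kcal/mol comes out at 7.3 kcal/mol, and the calculation in the conductor-like model of acetonitrile has 6.9 kcal/mol, so that 0.4 kcal/mol lies between the two, inside the margin; without the 3.8 kcal/mol of the rule the gap is 3.4 kcal/mol.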